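The forecaster had the structures of reactant and products, the bonds that change and the question asked. It had no energy, no length and no bond order from the calculation. The reaction as drawn is `c1cc(O)ccc1CC[C@@H]([N:3](CCC[CH2:4][Br:9])[C@@H]1C=C(C(O)=O)C[C@H](N)[C@@H]1NC(C)=O)C>>CC(=O)N[C@H]1[C@@H](N)CC(C(=O)O)=C[C@H]1[N+:3]1([C@@H](C)CCc2ccc(O)cc2)[CH2:4]CCC1.[Br-:9]`. As drawn, the step is a displacement of bromide by an amine of the same chain, which closes a ring. The six-membered ring of the reactant carries an acetylated amino group, a free amino group and a carboxylic acid group. The product holds a new five-membered ring around a positively charged nitrogen, and a bromide ion stands beside it. N3-C4 forms and C4-Br9 breaks.

The forecaster reasoned that a neutral molecule gives two opposite charges here, with nothing around it to pay for their separation. It expected a high and late transition state with much of the charge developed. The forecaster judged the closure of a five-membered ring favourable, and it thought that only a few rotors would be frozen. The forecaster thought the nitrogen a good nucleophile in electronic terms. Forming a quaternary centre between two branched carbons should add a cost. The forecaster reasoned that nearby amide and amino hydrogens might stabilise the departing bromide and make the charge separation cheaper. The ring constraint should also bend the nitrogen-carbon-bromine angle away from linear at some cost. The forecaster concluded with a figure for the barrier. It expected C4-Br9 to be stretched well beyond its normal length. It expected N3-C4 to be fairly short but longer than the final bond.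

Behind energies and coordinates stands OrbMol v2, a neural network potential. Gas-phase free energy (298 K, 1 atm, low modes treated after Grimme) is meant, counted from the reactant-side minimum, save where noted. The ring closure carries a 5.0 kcal/mol reaction energy between the two end minima, with the products together as an ion pair. The calculation gives the saddle point a barrier that comes to 28.3 kcal/mol. The blind forecast of 24.0 kcal/mol for the barrier came out 4.3 kcal/mol too low. The path was traced from one initial conformer.

GFN2-xTB provided the bond orders, of Wiberg's kind. The nitrogen-carbon bond is the one to look at here. The product has N3-C4 measuring 1.54 Å at the product end. The saddle point has N3-C4 with a bond order of 0.32 in the transition state and an N3-C4 distance of 2.06 Å in the transition structure. The guess of 2.05 Å for N3-C4 proved 0.01 Å too short.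

The carbon-bromine bond comes next. The reactant has C4-Br9 at 1.96 Å at the reactant end of the path. The computed saddle point has C4-Br9 with a bond order of 0.54 in the transition structure and a C4-Br9 distance of 2.52 Å at the saddle. The guess of 2.60 Å for C4-Br9 proved 0.08 Å too long. The bond orders place the saddle point earlier than the late one that the forecaster expected. The potential aims to copy ωB97M-V in def2-TZVPD. The reaction energy is uphill only because nothing solvates the ions in the gas phase: in a polar solvent such a ring closure runs downhill, to the ammonium salt.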